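Look at the two structures before anything else. The diene `[CH2:3]=[CH:9]/[CH:8]=[CH:2]/C` carries a methyl group on C2, while its other end, C3, is a plain methylene. In the quinone `O=C1C=CC(=O)[C:7](F)=[CH:5]1`, C7 bears the fluorine and C5 bears a hydrogen, and each of these two carbons sits next to a carbonyl group. What has to happen? C3-C7 forms and C2-C5 forms, and the reacting atoms make a ring of six at the exo transition state. C8-C9 rises to a double bond, whereas C3-C9, C2-C8 and C7-C5 drop to single bonds.

How high would you put the barrier from the drawing alone? The forecaster reasoned that the two carbonyl groups beside the reacting double bond make it a very willing partner for the diene. It thought that the fluorine would pull electrons away further, and that the methyl group would make the diene a better donor. The forecaster judged that the exo approach should cost something extra. For the reaction energy, it reasoned that trading two pi bonds for two sigma bonds should release much energy, but it expected the new quaternary carbon and the lost cross-conjugation to temper that gain.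

Now we need a convention: barriers are counted from the separated molecules; unless something else is named they are given in electronic energy, in the gas phase, at ωB97M-V/def2-TZVP//B3LYP-D3(BJ)/def2-SVP. For this saddle point the calculation gives a 15.6 kcal/mol barrier in electronic energy above the separated molecules at ωB97M-V/def2-TZVP//B3LYP-D3(BJ)/def2-SVP in the gas phase. On the height of the climb, the blind forecast of 18.0 kcal/mol for the barrier in electronic energy above the separated molecules at ωB97M-V/def2-TZVP//B3LYP-D3(BJ)/def2-SVP in the gas phase lies 2.4 kcal/mol over the calculated value. Between the two sides the computed result is a -45.0 kcal/mol reaction energy in electronic energy between the separate, relaxed molecules of the two sides at ωB97M-V/def2-TZVP//B3LYP-D3(BJ)/def2-SVP in the gas phase. The blind forecast of -30.0 kcal/mol for the reaction energy in electronic energy between the separate, relaxed molecules of the two sides at ωB97M-V/def2-TZVP//B3LYP-D3(BJ)/def2-SVP in the gas phase lies 15.0 kcal/mol over the calculated value.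

Is that the only number this saddle point can carry? Keep the geometries and change the level: on the geometries optimised at B3LYP-D3(BJ)/def2-SVP, the saddle point's and those of the minima on both sides, the barrier in electronic energy above the separated molecules in the gas phase comes to 8.8 kcal/mol at B3LYP-D3(BJ)/def2-SVP, 6.7 kcal/mol at PBE0-D3(BJ)/def2-SVP, 10.1 kcal/mol at PBE0-D3(BJ)/def2-TZVP and 15.6 kcal/mol at ωB97M-V/def2-TZVP. Take the shifts one at a time: set against B3LYP-D3(BJ)/def2-SVP, PBE0-D3(BJ)/def2-SVP//B3LYP-D3(BJ)/def2-SVP lowers the barrier, counted from the separated molecules, by 2.1 kcal/mol, both in electronic energy in the gas phase. With the other basis set, set against B3LYP-D3(BJ)/def2-SVP, PBE0-D3(BJ)/def2-TZVP//B3LYP-D3(BJ)/def2-SVP raises the barrier, counted from the separated molecules, by 1.3 kcal/mol, both in electronic energy in the gas phase.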